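The bonds that have to be made and broken are read from the labelled atoms of the reaction `N[c:3]1[cH:7][cH:4][nH][c:9]1N>>N[C:3]1=[CH:7][CH:4]2N[C:9]12N`. The steps of one class all share one pattern of changing bonds between the same elements; in this step a carbon-carbon bond forms, an aromatic carbon-carbon bond becomes a double bond, two aromatic carbon-carbon bonds become single bonds and two aromatic carbon-nitrogen bonds become single bonds; the members are steps that start from one molecule, taken from two public data sets and computed anew. For the class it counts which bonds change and which of them share an atom, nothing else in the molecule; no member has more than 9 non-hydrogen atoms.

The reactant `N[c:3]1[cH:7][cH:4][nH][c:9]1N` is a pyrrole, a five-membered aromatic ring whose atoms run C3, C7, C4, an unlabelled nitrogen bearing hydrogen, C9, and back to C3. Amino groups stand on the neighbouring atoms C3 and C9, and C7 and C4 each carry one hydrogen. C4 and C9 are the two carbons attached to the ring nitrogen. The one bond that forms is C9-C4, between these two carbons. As drawn, no bond breaks, and three carbon-carbon ring bonds change their order. C9-C3 drops to a single bond. C3-C7 rises to a double bond. C4-C7 drops to a single bond. The product `N[C:3]1=[CH:7][CH:4]2N[C:9]12N` is bicyclic: a four-membered carbon ring that holds the new double bond shares the new bond C9-C4 with a three-membered ring closed by the nitrogen. C9 now bears its amino group, the nitrogen, C3 and C4, with no hydrogen on it, and C4 bears its hydrogen, the nitrogen, C7 and C9.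

One level throughout, B3LYP-D3(BJ)/def2-SVP, gas phase, geometries and harmonic frequencies included; in this class one molecule passes through the saddle point; each barrier is taken from the minimum at the reactant end of the path. The energy that vibrations keep at absolute zero, the zero-point energy, differs between starting point and saddle point: that difference is added to the electronic barrier. -2.6 kcal/mol: that is the correction of this step, whose barrier is 94.9 kcal/mol in electronic energy and 92.3 kcal/mol with zero-point energy. 58 of this class's steps give a median correction of -2.4 kcal/mol; their middle four fifths span -2.9 kcal/mol to -1.6 kcal/mol; the step told here lies inside that range. The rule to carry over: electronic barrier less 2.4 kcal/mol gives the barrier with zero-point energy, within 0.8 kcal/mol for at least four in five counted steps. Applied here the rule yields 92.5 kcal/mol, the calculation 92.3 kcal/mol; that leaves 0.2 kcal/mol, which is inside the margin.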